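`C[SiH2:6][CH2:9]/[CH:7]=[CH:5]/c1cccnc1`

Two bonds to keep track of: Si6-C5 has to be made and Si6-C9 has to be broken, in this reaction: `C[SiH2:6][CH2:9]/[CH:7]=[CH:5]/c1cccnc1>>C[SiH2:6][C@@H:5](c1cccnc1)[CH:7]=[CH2:9]`.

As drawn, from left to right, this step is a 1,3-silyl shift of an allylsilane.

On the left is an open chain with silicon at one end and a pyridine ring at the other. Si6 carries a methyl group and two hydrogens, and its fourth bond goes to C9, a methylene carbon. C9 is joined to C7, and C7 and C5 share the double bond, drawn trans, with one hydrogen on each. C5 also carries the pyridine ring, attached through the ring carbon meta to the nitrogen. On the right, the chain of C9, C7 and C5 is still there, and Si6 has passed from C9 to C5, the far end of that chain. C9-C7 rises to a double bond and C7-C5 drops to a single bond, which makes C9 a terminal methylene end and puts a vinyl group on C5. C5 in the product has four different partners: Si6, C7, the pyridine ring and one hydrogen. It is drawn with one defined configuration.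

Electronic energies in the gas phase are used throughout; a reaction energy is the difference between the reactant and the product, each at its lowest located minimum; the two levels differ in how the energy is computed, not in the structures: the geometries are those of B3LYP-D3(BJ)/def2-SVP. From B3LYP/def2-SVP to B3LYP-D3(BJ)/def2-SVP this step's reaction energy goes from 8.6 kcal/mol to 6.1 kcal/mol; that is a shift of -2.5 kcal/mol. In this class, with 227 steps counted, the shift has a median of -2.0 kcal/mol, eight of ten from -2.8 kcal/mol to -0.7 kcal/mol; this step, one of those counted, lies inside that span. As to a further step of the class, the estimate of the reaction energy at B3LYP-D3(BJ)/def2-SVP is the value at B3LYP/def2-SVP less 2.0 kcal/mol, allowing 1.3 kcal/mol, as far as that span reaches from the median; that margin is on the change of level alone. Worked on this step, 8.6 kcal/mol less 2.0 kcal/mol makes 6.6 kcal/mol; at B3LYP-D3(BJ)/def2-SVP the calculation gives 6.1 kcal/mol; the two values lie 0.5 kcal/mol apart, inside the margin.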